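`CC(C)/[CH:3]=[S+:4]/[O-:6].C[C:7](C1CC1)=[CH2:2]>>CC(C)[C@H:3]1[S:4][O:6][C@:7](C)(C2CC2)[CH2:2]1`

`CC(C)/[CH:3]=[S+:4]/[O-:6].C[C:7](C(F)F)=[CH2:2]>>CC(C)[C@@H:3]1[S:4][O:6][C@@:7](C)(C(F)F)[CH2:2]1`

The two reactions drawn here belong to one class: read from left to right, each is a 1,3-dipolar cycloaddition of a sulfine (a thiocarbonyl oxide) to an alkene.

One swap separates the two drawings: the group on C7 is a cyclopropyl ring in the cyclopropyl member, and in the difluoromethyl member it is a difluoromethyl group, one carbon carrying two fluorines and a hydrogen. All the rest is common to both. The dipole is the same sulfine: C3 carries an isopropyl group and one hydrogen and is double-bonded to S4, and S4 carries O6, with a formal plus on sulfur and a formal minus on oxygen. In the alkene, C2 is a bare methylene end, double-bonded to C7, and C7 carries a methyl group beside the varied group. Two bonds form in each reaction: C3-C2 and O6-C7. No bond breaks as drawn. C3-S4 drops to a single bond, and C2-C7 drops to a single bond. The varied group sits directly on a reacting atom: C7, the carbon that takes the new bond to O6. Each product is a neutral five-membered ring of C3, S4, O6, C7 and C2, with sulfur and oxygen bonded to each other. The isopropyl group stays on C3, and C7 keeps the methyl group and the varied group, with the cyclopropyl ring intact in its member.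

All barriers here are electronic energies from one level, B3LYP-D3(BJ)/def2-SVP; gaps of 1.0 kcal/mol or less are left uncalled; either member's barrier starts from the separated molecules; the geometries come from the gas phase for both media.

For the cyclopropyl member the barrier in the gas phase is 6.0 kcal/mol, for the difluoromethyl member it is 4.8 kcal/mol: the two lie 1.2 kcal/mol apart, and the difluoromethyl member has the lower barrier.

The cyclopropyl member's barrier stands at 6.6 kcal/mol and the difluoromethyl member's at 6.3 kcal/mol in a conductor-like polarizable continuum model of toluene; with 0.3 kcal/mol between the two, the barriers are too close to call.

Going from the gas phase to the conductor-like model of toluene, the barrier of the cyclopropyl member moves by +0.6 kcal/mol, that of the difluoromethyl member by +1.5 kcal/mol; taken as the difluoromethyl member's barrier less the cyclopropyl member's, the gap is -1.2 kcal/mol in the gas phase and -0.3 kcal/mol in the conductor-like model of toluene, a move of 0.9 kcal/mol.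

Over 436 counted pairs, made of 356 reactions of this class, by size, the median move is 1.2 kcal/mol for a barrier and 0.3 kcal/mol for a gap, and eight gaps of ten move by 0.6 kcal/mol or less; where the gap is called in the gas phase, in 297 pairs, the order holds in the conductor-like model of toluene in 272, turns in none and is too close to call in 25; this pair is among those counted.

For a further pair of this class, carry the gap over from the gas phase to the conductor-like model of toluene unchanged and allow 0.6 kcal/mol, which covers eight cases of ten; a barrier by itself moves by 1.2 kcal/mol in the median, at least twice as far as a gap (0.3 kcal/mol); none of these numbers says how accurate the continuum model is.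

This pair's gap moves by 0.9 kcal/mol, beyond the 0.6 kcal/mol that eight of ten keep; the order of the two is called in the gas phase and too close to call in the conductor-like model of toluene.

How often such an estimate holds was counted on some computed cases of the class; for further cases it may hold less often.

Oxidised sulfur needs a larger basis than def2-SVP. B3LYP-D3(BJ)/def2-SVP puts the gas-phase barriers too low: on the same geometries ωB97M-V/def2-TZVP gives 16.5 kcal/mol for the cyclopropyl member and 16.3 kcal/mol for the difluoromethyl member. By those values the two barriers are too close to rank.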